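Here is your step: `CC[C@H:7]1[CH:6]=[C:3](C(F)(F)F)[O:2]1>>CC/[CH:7]=[CH:6]/[C:3](C(F)(F)F)=[O:2]`. What sits on the reacting atoms? C3 carries the trifluoromethyl group and is bonded to O2 and C6, C6 carries one hydrogen, and C7 carries an ethyl group and one hydrogen. The step drawn here, read from left to right, is a four-electron ring opening of a 2H-oxete.

What is the reactant, then? It is a four-membered ring of O2, C3, C6 and C7, with a double bond between C3 and C6, and C7 is drawn as a stereocentre. And the product? It is an open-chain ketone, with O2 as the carbonyl oxygen on C3 and the trifluoromethyl group attached to that same carbon. Which bonds change? O2-C7 breaks. O2-C3 rises to a double bond. C3-C6 drops to a single bond, and C6-C7 rises to a double bond. How is that new double bond drawn? It is drawn trans, with the ethyl group on C7 and the carbonyl carbon C3 on opposite sides.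

One level serves throughout, B3LYP-D3(BJ)/def2-SVP, and the energies are electronic; the zero of every barrier is the reactant at its lowest located minimum; every structure stays as optimised in the gas phase; a solvent model changes the energy alone. In the gas phase this step's barrier is 22.4 kcal/mol; in a conductor-like polarizable continuum model of toluene it is 21.1 kcal/mol; that makes a shift of -1.3 kcal/mol. In the class as counted, 318 steps, the median of the shifts is -0.9 kcal/mol, and -1.3 kcal/mol to -0.4 kcal/mol is the span of eight in ten; this step is one of the counted; it lies at the lower edge of that span. When a further step of the class is taken up, the barrier in the conductor-like model of toluene is estimated as the one in the gas phase less 0.9 kcal/mol, the margin being 0.5 kcal/mol (so far does the span reach from its median); such a margin leaves the continuum model's own error aside; at 0.5 kcal/mol the margin is over half of the median's 0.9 kcal/mol: the rule says which way the barrier shifts rather than how far. This step's barrier by the rule is 22.4 kcal/mol less 0.9 kcal/mol, which is 21.5 kcal/mol, beside 21.1 kcal/mol computed in the conductor-like model of toluene, and that leaves 0.4 kcal/mol, inside the margin; with nothing taken off the gap would be 1.3 kcal/mol.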